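In `CC[S-:6]`, sulfur S6 carries an ethyl group and a negative formal charge. In `C[N+:7](C)(C)[CH3:9]`, nitrogen N7 carries four methyl groups and a positive formal charge, and C9 is the carbon of one of those groups. The reaction as drawn is `CC[S-:6].C[N+:7](C)(C)[CH3:9]>>CC[S:6][CH3:9].C[N:7](C)C`. The step drawn here, read from left to right, is a bimolecular nucleophilic substitution at an onium salt by an anion. S6-C9 forms and C9-N7 breaks in the same step, while the ethyl group stays on S6 and the other three methyl groups stay on N7.

How high is the barrier between these two sides, and what exactly does that number count? Unless something else is named, barriers are counted from the separated molecules and given in electronic energy, in a conductor-like polarizable continuum model of acetonitrile, at ωB97M-V/def2-TZVP//B3LYP-D3(BJ)/ma-def2-SVP (with p functions on hydrogen); the geometries were optimised in that medium too. For this step the calculation finds a 22.0 kcal/mol barrier at ωB97M-V/def2-TZVP//B3LYP-D3(BJ)/ma-def2-SVP (with p functions on hydrogen) in a conductor-like polarizable continuum model of acetonitrile, in electronic energy, above the separated molecules.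

Does the figure stay the same when the kind of energy changes? With the zero-point energy included, the saddle point comes out with a 19.8 kcal/mol barrier at ωB97M-V/def2-TZVP//B3LYP-D3(BJ)/ma-def2-SVP (with p functions on hydrogen) in a conductor-like polarizable continuum model of acetonitrile, in electronic energy with zero-point energy, above the separated molecules. The enthalpy of activation is the enthalpy of the transition state minus that of the separated molecules. For this step, the calculation arrives at a 20.4 kcal/mol barrier at ωB97M-V/def2-TZVP//B3LYP-D3(BJ)/ma-def2-SVP (with p functions on hydrogen) in a conductor-like polarizable continuum model of acetonitrile, in enthalpy, above the separated molecules.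

What happens once free energy is the measure? The harmonic treatment yields a 28.0 kcal/mol barrier at ωB97M-V/def2-TZVP//B3LYP-D3(BJ)/ma-def2-SVP (with p functions on hydrogen) in a conductor-like polarizable continuum model of acetonitrile, in free energy (harmonic, 1 atm), above the separated molecules. The low modes after Grimme bring a 29.2 kcal/mol barrier at ωB97M-V/def2-TZVP//B3LYP-D3(BJ)/ma-def2-SVP (with p functions on hydrogen) in a conductor-like polarizable continuum model of acetonitrile, in free energy (low modes after Grimme, 1 atm), above the separated molecules.

What does the choice of standard state do to these two? The harmonic route then gives a 26.1 kcal/mol barrier at ωB97M-V/def2-TZVP//B3LYP-D3(BJ)/ma-def2-SVP (with p functions on hydrogen) in a conductor-like polarizable continuum model of acetonitrile, in free energy (harmonic, 1 M), above the separated molecules. Its counterpart with the low modes after Grimme is a 27.3 kcal/mol barrier at ωB97M-V/def2-TZVP//B3LYP-D3(BJ)/ma-def2-SVP (with p functions on hydrogen) in a conductor-like polarizable continuum model of acetonitrile, in free energy (low modes after Grimme, 1 M), above the separated molecules.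

Which number does each level of theory give for the same structures? On the geometries optimised at B3LYP-D3(BJ)/ma-def2-SVP (with p functions on hydrogen), the saddle point's and those of the minima on both sides, the barrier in electronic energy above the separated molecules in a conductor-like polarizable continuum model of acetonitrile comes to 19.2 kcal/mol at B3LYP-D3(BJ)/ma-def2-SVP (with p functions on hydrogen), 16.2 kcal/mol at B3LYP-D3(BJ)/def2-TZVP, 22.8 kcal/mol at M06-2X/def2-TZVP, 23.1 kcal/mol at ωB97X-D/def2-TZVP and 22.0 kcal/mol at ωB97M-V/def2-TZVP.

Where does the step lead? The path has a reaction energy of -5.1 kcal/mol at B3LYP-D3(BJ)/ma-def2-SVP (with p functions on hydrogen) in a conductor-like polarizable continuum model of acetonitrile, in electronic energy, between the minima at the two ends of the path. The step shows a reaction energy of -8.3 kcal/mol at ωB97M-V/def2-TZVP//B3LYP-D3(BJ)/ma-def2-SVP (with p functions on hydrogen) in a conductor-like polarizable continuum model of acetonitrile, in electronic energy, between the minima at the two ends of the path.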